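Which bonds have to be made and which broken? Both channels begin from the same reactant, `C[C:6](C)=[C:1](O)/[C:9](N)=[CH:4]\N`, a chain of two carbon-carbon double bonds that carries a hydroxyl group on C1, an amino group on C9 and another amino group on C4. In channel 2 the drawn change is `C[C:6](C)=[C:1](O)/[C:9](N)=[CH:4]\N>>C[C:6]1(C)[C:1](O)=[C:9](N)[C@H:4]1N`. There C6-C4 forms, and the ring that closes holds four carbons: C6, C1, C9 and C4. C1-C6 drops to a single bond, C1-C9 rises to a double bond, and C9-C4 drops to a single bond. No bond is broken outright in that channel.

Channel 1 relabels the same reactant as `CC(C)=[C:1](O)/[C:9](=[CH:4]\N)[NH2:2]` and gives `CC(C)=[C:1](O)[CH:4](N)[C-:9]=[NH2+:2]`. Here C1-C4 forms and C1-C9 breaks. In the product C1 is attached to C4, and C9 keeps only C4 and N2 as neighbours. C9 is drawn with a negative formal charge and N2 with a positive one. C9-N2 rises to a double bond, and C9-C4 drops to a single bond. The reacting atoms C1, C9 and C4 form a ring of three at the saddle point; in channel 2 that ring has four atoms.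

What has to be known, then? How far has each changing bond come at its saddle point? How high does each saddle point stand? How do the two products compare in energy?

A share of change needs a definition: the bond orders are of Wiberg's kind, in the IAO basis, at B3LYP-D3(BJ)/def2-SVP on the data set's geometries. For the ring closure the one bond to ask about is the new one, and the calculation gives that C6-C4 has made 49% of its change in bond order at the transition state of channel 2. The shift has two bonds to weigh. The calculation gives that C1-C4 has made 59% of its change in bond order at the transition state of channel 1, and that C1-C9 has made 36% of its change in bond order. Set side by side, at the transition state of channel 1, C1-C4 is further along than C1-C9. Averaged, the two forming and breaking bonds have made 47% of their change in bond order on average at the transition state of channel 1. How evenly are the changes spread over all four bonds of this channel? The calculation gives a synchronicity of 0.76 at the transition state of channel 1. Where does each saddle point lie between its two sides? By the same bond orders, the transition state is central in both channels.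

Now the heights, and with them a convention: the level is B3LYP-D3/TZVP in the gas phase and the energies are given in electronic energy, unless something else is named; a barrier is counted from the reactant as the data set optimised it on its own. The energies are the RGD1 data set's own, at B3LYP-D3/TZVP; the set assigned each saddle point to its reaction with a trained classifier and reports no path followed from any of them at a DFT level; bond orders and charges are ours, at B3LYP-D3(BJ)/def2-SVP on the data set's geometries.

What does each product cost? According to the calculation, the reaction energy in electronic energy at B3LYP-D3/TZVP in the gas phase (between the molecules of the two sides, each as the data set optimised it on its own) on channel 2, 11.7 kcal/mol, is lower than that on channel 1, 38.8 kcal/mol.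

And the barriers from the common reactant? The calculation finds that from channel 1 to channel 2 the barrier in electronic energy at B3LYP-D3/TZVP in the gas phase (above the reactant as the data set optimised it on its own) goes down by 11.1 kcal/mol, from 59.9 kcal/mol to 48.8 kcal/mol. On these barriers, channel 2 is favoured over channel 1, of the channels that the data set holds from this reactant.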